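On the left of `N#Cc1ccc([C:3]2=[CH:5][CH2:9][N:7]=[N:8][CH2:6]2)cc1>>N#Cc1ccc([C:3]([CH:5]=[CH2:9])=[CH2:6])cc1.[N:7]#[N:8]`, a benzene ring sits on C3, with a cyano group para to that attachment, and C3 stands next to the reacting carbon C6. The step drawn here, read from left to right, is a retro-Diels-Alder loss of dinitrogen from a 3,6-dihydropyridazine to a diene. The reactant is a single six-membered ring of four carbons and two nitrogens, and the aryl group is its sole substituent. The other reacting carbon, C9, is a methylene group like C6: each has two hydrogens and no other substituent. Neighbouring C9 is C5, a ring carbon with one hydrogen. The ring's two double bonds are C3-C5 and N7-N8. N7 is bonded to C9, and N8 is bonded to C6. The right side holds two separate molecules: dinitrogen, made of N7 and N8, and an open-chain diene with the aryl group on the inner carbon C3 and methylene groups at both ends, C6 and C9. C9-N7 and C6-N8 break, and they are the only bonds drawn as lost. No new bond joins two atoms that were apart on the left. C5-C9 rises to a double bond. C3-C6 rises to a double bond as well. C3-C5 drops to a single bond. N7-N8 rises to a triple bond.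

Each reaction energy is the difference between the separate, relaxed molecules of the two sides: what the product side has, less what the reactant side has; the class is one in which one molecule becomes two; energies, geometries and harmonic frequencies alike come from B3LYP-D3(BJ)/def2-SVP, gas phase; free energies are for ideal gases at 298.15 K, each species at 1 atm. This step's reaction energy is -29.8 kcal/mol in electronic energy and -44.6 kcal/mol in free energy: a correction of -14.8 kcal/mol. The entropy term alone comes to -12.4 kcal/mol: two molecules move and turn freely where one did, and what was vibration is now free motion; beside the entropy term stands -2.4 kcal/mol of zero-point energy and thermal enthalpy. Taking every class together, over 8,144 computed steps in which one molecule becomes two, none larger than 24 non-hydrogen atoms, -15.1 kcal/mol is the median correction, and from -17.1 kcal/mol to -13.3 kcal/mol lie four in five; for a step whose class is not counted, that gives: electronic reaction energy less 15.1 kcal/mol, margin 2.0 kcal/mol. That margin comes from the steps counted, most of which lose a small molecule, and does not hold for every class: many steps that split a molecule take off about 18 kcal/mol. Set apart as this class, 345 counted steps show a median correction of -14.8 kcal/mol, with -15.4 kcal/mol to -14.1 kcal/mol for four in five; the step told here stands inside that range. For a further step of the class: take 14.8 kcal/mol off its electronic reaction energy to obtain the one in free energy; margin 0.7 kcal/mol, as far as that range reaches from the median; the two margins come from how far the corrections scatter; the error of the level itself is in neither. This step by the coarser rule: -44.9 kcal/mol, against -44.6 kcal/mol from the calculation, a gap of 0.3 kcal/mol, inside that rule's margin of 2.0 kcal/mol. The class's rule on this step: -29.8 kcal/mol less 14.8 kcal/mol gives -44.6 kcal/mol, which is the computed value to the tenth; of the two the class's rule lands nearer. B3LYP-D3(BJ)/def2-SVP puts this step's electronic reaction energy too high: on the same geometries ωB97M-V/def2-TZVP gives -35.6 kcal/mol.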